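The ring of reacting atoms at the saddle point of `C/[N:9]=[N+:8](\C)[N-:7]C(=O)C(F)(F)F.C[Se][CH:1]=[CH2:5]>>C[Se][C@@H:1]1[N:9](C)[N:8](C)[N:7](C(=O)C(F)(F)F)[CH2:5]1` has five members: N9, N8 and N7 of the nitrogen chain, C1 and C5 of the alkene. As drawn, from left to right, this step is a 1,3-dipolar cycloaddition of an azimine to an alkene. In the drawing, N9 carries a methyl group and is double-bonded to N8, which carries another methyl group and the positive charge; N7 carries the negative charge and the trifluoroacetyl group. On the alkene, C1 bears the methylseleno group and C5 is the methylene end. N9-C1 forms and N7-C5 forms; N9-N8 drops to a single bond, and C1-C5 drops to a single bond. The saddle point is exo, with the methylseleno group as the reference.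

The saddle point and the minima on both sides were optimised at B3LYP-D3(BJ)/def2-SVP, and every other level discussed is a single point on those geometries. How high is the barrier at the geometry's own level, what reaction energy belongs to the step, and how far do these numbers differ at the other levels?

What follows is electronic energy at B3LYP-D3(BJ)/def2-SVP in the gas phase wherever nothing else is named, with each barrier counted from the separated molecules. For this pair of molecules, the calculation arrives at a barrier in electronic energy above the separated molecules at B3LYP-D3(BJ)/def2-SVP in the gas phase that comes to 3.0 kcal/mol. The whole step carries a reaction energy of -45.2 kcal/mol in electronic energy between the separate, relaxed molecules of the two sides at B3LYP-D3(BJ)/def2-SVP in the gas phase.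

The next level keeps the basis set and exchanges the functional. On the same structures it yields a barrier in electronic energy above the separated molecules at PBE0-D3(BJ)/def2-SVP//B3LYP-D3(BJ)/def2-SVP in the gas phase that comes to 3.0 kcal/mol. For the whole step it yields a reaction energy of -53.0 kcal/mol in electronic energy between the separate, relaxed molecules of the two sides at PBE0-D3(BJ)/def2-SVP//B3LYP-D3(BJ)/def2-SVP in the gas phase. In electronic energy in the gas phase, the change from B3LYP-D3(BJ)/def2-SVP to PBE0-D3(BJ)/def2-SVP//B3LYP-D3(BJ)/def2-SVP moves the barrier, counted from the separated molecules, by 0.0 kcal/mol, which counts as about the same.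

A further level differs in both functional and basis set. What does it make of this saddle point? Its single points yield a barrier in electronic energy above the separated molecules at ωB97X-D/def2-TZVP//B3LYP-D3(BJ)/def2-SVP in the gas phase that comes to 13.6 kcal/mol. The step as a whole stands at a reaction energy of -42.2 kcal/mol in electronic energy between the separate, relaxed molecules of the two sides at ωB97X-D/def2-TZVP//B3LYP-D3(BJ)/def2-SVP in the gas phase. In electronic energy in the gas phase, the change from B3LYP-D3(BJ)/def2-SVP to ωB97X-D/def2-TZVP//B3LYP-D3(BJ)/def2-SVP raises the barrier, counted from the separated molecules, by 10.7 kcal/mol.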